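`CC[C:7](C(=O)OC)=[N+:8]=[N-:1].Br[C:6]#[CH:9]`

Which ring of atoms carries the bond changes? It is the five-membered ring of the product, made of C7, N8, N1, C6 and C9, and the reaction as drawn is `CC[C:7](C(=O)OC)=[N+:8]=[N-:1].Br[C:6]#[CH:9]>>CC[C@:7]1(C(=O)OC)[N:8]=[N:1][C:6](Br)=[CH:9]1`.

The step drawn here, read from left to right, is a 1,3-dipolar cycloaddition of a diazo compound to an alkyne.

What are the molecules on the two sides? On the left stands the diazo compound `CC[C:7](=[N+:8]=[N-:1])C(=O)OC`, in which C7 is doubly bonded to N8 and N8 doubly bonded to the terminal N1. N8 carries a positive formal charge and N1 a negative one. Beside it stands the alkyne `[CH:9]#[C:6]Br`, with its triple bond C9-C6. On the right stands one molecule, the cyclic `CC[C@@]1(C(=O)OC)C=C(Br)N=N1`, with a carbon-carbon double bond and a nitrogen-nitrogen double bond in its ring, and with no formal charges.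

Which bonds are new, and which are gone? Two bonds form: C7-C9 and N1-C6. No pair of atoms bonded on the left stands unbonded on the right. C7-N8 drops to a single bond, and C9-C6 drops to a double bond.

What sits at the reacting atoms? C7 carries an ethyl group and a methyl ester group, and on the right it is drawn as a stereocentre. C6 carries the bromine, and C9 carries the hydrogen.

Throughout this class two molecules become one; the two reaction energies told here are taken between the separate, relaxed molecules of the two sides, as the product side's energy less the reactant side's; everything here is at B3LYP-D3(BJ)/def2-SVP in the gas phase, the geometries and harmonic frequencies too; each species counts as an ideal gas at 1 atm, 298.15 K. In electronic energy the reaction energy is -49.3 kcal/mol, in free energy -33.7 kcal/mol: this step's correction comes to +15.6 kcal/mol. Two molecules end as one, so free motion has turned into vibration: the entropy term alone comes to +13.2 kcal/mol; the rest of the correction, +2.4 kcal/mol, is zero-point energy and thermal enthalpy. For the 22,021 computed steps of whatever class in which two molecules become one, the largest with 28 non-hydrogen atoms, the middle one of the corrections is +18.1 kcal/mol; four in five stay between +16.1 kcal/mol and +19.7 kcal/mol; for a step whose class is not counted, that gives: electronic reaction energy plus 18.1 kcal/mol, margin 2.0 kcal/mol. That margin comes from the classes counted, most of them cycloadditions, and does not hold for every class: many steps that join two molecules add only about 15 kcal/mol. The 479 steps counted for this class have their median correction at +17.6 kcal/mol, and four in five of the corrections lie between +15.8 kcal/mol and +19.3 kcal/mol; the step told here stands under that range. The class's rule gives a further step's reaction energy in free energy as its electronic reaction energy plus 17.6 kcal/mol, give or take 1.8 kcal/mol (how far that range reaches from its median); a margin here is on the correction alone, not on the reaction energy's own accuracy. For this step the count of molecules alone leads to -31.2 kcal/mol, the calculation to -33.7 kcal/mol: a gap of 2.5 kcal/mol, outside the count's margin of 2.0 kcal/mol. By the class's median, -49.3 kcal/mol plus 17.6 kcal/mol, the estimate for this step is -31.7 kcal/mol: a gap of 2.0 kcal/mol to the computed -33.7 kcal/mol, outside the class's margin of 1.8 kcal/mol; of the two the class's rule lands nearer.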